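What does "the barrier" mean for the step `C[C:9]#[N+:7][O-:4].c1csc([CH:8]=[O:5])c1>>C[C:9]1=[N:7][O:4][C@H:8](c2cccs2)[O:5]1`, and which numbers can stand under that name?

Two bonds have to be made, C9-O5 and O4-C8, and neither of them exists in the starting molecules. C9 is the carbon of the nitrile oxide, bonded to the methyl group and to N7. O5 and C8 are the oxygen and the carbon of the aldehyde group, and C8 carries the thiophene ring. No pair of bonded atoms comes apart, and what gives way is multiple bonding. O5-C8 drops to a single bond, and C9-N7, drawn triple on the left, is drawn double on the right. N7 bears a formal plus charge and O4 a formal minus charge on the left, and the product is drawn with no charges. The five atoms C9, N7, O4, C8 and O5 make up the new ring of the product.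

As drawn, from left to right, this step is a 1,3-dipolar cycloaddition of a nitrile oxide to a carbonyl group.

A barrier is an energy difference, so an answer has to name the two points it joins and the method that evaluates them. The upper point is the saddle point. Which kind of energy is meant? From which lower point is it counted? Which level of theory stands behind it, and how far does the figure move when only the level changes and the geometries stay?

Throughout this answer, what follows is electronic energy at ωB97M-V/def2-TZVP on geometries from B3LYP-D3(BJ)/def2-SVP in the gas phase, with each barrier counted from the separated molecules, wherever nothing else is named. With those choices fixed, the saddle point of this step stands at a barrier of 13.2 kcal/mol above the separated molecules, in electronic energy at ωB97M-V/def2-TZVP//B3LYP-D3(BJ)/def2-SVP in the gas phase.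

The level is the next thing to vary, and only the method of the energy changes. On the geometries optimised at B3LYP-D3(BJ)/def2-SVP, the saddle point's and those of the minima on both sides, the barrier in electronic energy above the separated molecules in the gas phase comes to 11.2 kcal/mol at B3LYP-D3(BJ)/def2-SVP, 15.4 kcal/mol at B3LYP/6-31G(d), 16.7 kcal/mol at M06-2X/def2-TZVP, 14.5 kcal/mol at ωB97X-D/def2-SVP and 13.2 kcal/mol at ωB97M-V/def2-TZVP. Each figure can now be read against the level that supplied the geometries. Set against B3LYP-D3(BJ)/def2-SVP, B3LYP/6-31G(d)//B3LYP-D3(BJ)/def2-SVP raises the barrier, counted from the separated molecules, by 4.2 kcal/mol; both barriers are in electronic energy in the gas phase. With the same reference, set against B3LYP-D3(BJ)/def2-SVP, M06-2X/def2-TZVP//B3LYP-D3(BJ)/def2-SVP raises the barrier, counted from the separated molecules, by 5.5 kcal/mol; both barriers are in electronic energy in the gas phase. With that reference kept once more, set against B3LYP-D3(BJ)/def2-SVP, ωB97X-D/def2-SVP//B3LYP-D3(BJ)/def2-SVP raises the barrier, counted from the separated molecules, by 3.3 kcal/mol; both barriers are in electronic energy in the gas phase.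

That covers the climb, and one question remains: where does the step lead? The step has a reaction energy that comes to -21.6 kcal/mol between the minima at the two ends of the path, in electronic energy at B3LYP-D3(BJ)/def2-SVP in the gas phase. The step shows a reaction energy that comes to -32.3 kcal/mol between the minima at the two ends of the path, in electronic energy at ωB97M-V/def2-TZVP//B3LYP-D3(BJ)/def2-SVP in the gas phase.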